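Start with what the forecaster could see, and what it could not. It saw the two structures, `C=[C:2]=[C:8](/[C:3](O)=C/C)[NH2:9]` and `C=[C:2]([C-:8]=[NH2+:9])/[C:3](O)=C/C`, the list of bonds that change, and the method; it saw no number. You can read the same things off the drawings. In the reactant C8 carries the amino nitrogen N9 and the carbon C3 of the hydroxy-substituted alkenyl group, and it is joined to C2. In the product C3 is attached to C2, and C8 keeps only C2 and N9 as neighbours. So C3-C2 forms and C3-C8 breaks: a group moves from one carbon to the next.

What did the forecaster make of that? The forecaster reasoned that the product is a carbon with only two bonds, supported by the nitrogen lone pair. It thought that such a species normally collapses by just this kind of shift, run in the opposite direction. The step as written should therefore be a climb to a high-lying product, and the barrier was expected to be tempered only by the amino group and by conjugation into the migrating group. The forecaster pictured C3 bridging C2 and C8, partly bonded to both. Because the step should cost much energy, the forecaster concluded that the saddle point would lie toward the product side. From that it inferred that the new bond should already be the shorter of the two, while the old bond would be stretched but still in contact.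

Now the calculation, beginning with geometry. Three of the labelled atoms, C2, C3 and C8, make up the ring at the saddle point, and N9 stands outside it. How close has C3 come to its new partner? The optimised structure has C3-C2 measuring 1.70 Å at the transition state, against C3-C2 measuring 1.49 Å at the product end of the path. On this distance, the blind forecast of 1.70 Å for C3-C2 at the transition state was exactly right, which counts as a hit. And the bond that C3 is leaving? It starts as C3-C8 measuring 1.49 Å at the reactant end of the path and is found as C3-C8 measuring 1.69 Å at the transition state. The forecast of 1.90 Å for C3-C8 was 0.21 Å too long.

Lengths are one way to look at it; you also want to know how far the bonding itself has changed. A word on definitions: bond orders are Wiberg bond orders in the IAO basis and charges are IAO charges, at B3LYP-D3(BJ)/def2-SVP. At the saddle point you find C3-C2 with a bond order of 0.60 at the transition state and C3-C8 with a bond order of 0.61. Counted as progress, C3-C2 has made 59% of its change in bond order, and C3-C8 has made 40% of its change in bond order. For the pair, the two forming and breaking bonds have made 49% of their change in bond order on average. Where does that put the saddle point along the path? As to its position, the blind forecast that the transition state would be late does not hold: the saddle point is central.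

That leaves the energies, and you need the convention for them: what follows is electronic energy at M06-2X/def2-TZVP on geometries from B3LYP-D3(BJ)/def2-SVP in the gas phase wherever nothing else is named, with each barrier counted from the minimum at the reactant end of the path. The two ends of the path are separated by a reaction energy of 18.0 kcal/mol in electronic energy between the minima at the two ends of the path at M06-2X/def2-TZVP//B3LYP-D3(BJ)/def2-SVP in the gas phase. How high is the climb to the bridged structure? The shift comes out with a 59.6 kcal/mol barrier in electronic energy above the minimum at the reactant end of the path at M06-2X/def2-TZVP//B3LYP-D3(BJ)/def2-SVP in the gas phase. For this height, the blind forecast of 55.0 kcal/mol for the barrier in electronic energy above the minimum at the reactant end of the path at M06-2X/def2-TZVP//B3LYP-D3(BJ)/def2-SVP in the gas phase was 4.6 kcal/mol too low.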